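Notes to self on the step `c1cc2ccccc2cc1CSc1n[c:1](cc(Cl)n1)[Cl:5].c1(F)cc[c:4](cc1)[O-:2]>>[Cl-:5].c1c2ccc(cc2ccc1)CSc1n[c:1]([O:2][c:4]2ccc(F)cc2)cc(n1)Cl`.

The forecaster judged C1 to be strongly activated on sight. It reasoned that C1 sat next to one ring nitrogen and para-like to the other, and that both nitrogens could take up the negative charge building in the ring. The second chlorine was thought to add further inductive withdrawal. The forecaster assumed that the sulfanyl group would do little to offset this. The forecaster judged chloride to be a good leaving group on such a ring. A shallow or absent addition intermediate was expected, with a single saddle point close to the addition geometry. The carbon-oxygen bond should be largely formed at that saddle point but clearly longer than in the product. The forecaster reasoned that the bond from C1 to Cl5 would be only moderately stretched, because the ring would absorb the charge before chloride departed. For the barrier, the forecaster pictured contacts between the two partners that would be partly given up as C1 pyramidalised. It reasoned that the tightening of the partners would add a cost in free energy.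

What happens here is an attack of an anion at an aromatic carbon that bears a halogen.

The substrate is `c1c2c(cccc2)cc(CSc2n[c:1](cc(n2)Cl)[Cl:5])c1` and the 4-fluorophenoxide is `Fc1cc[c:4](cc1)[O-:2]`. As drawn, C1-O2 forms and Cl5-C1 breaks, and Cl5 leaves as chloride. For the energies further down, the scale is gas-phase free energy (298 K, 1 atm, Grimme's treatment of low modes), from the partners' complex. Both geometries and energies stem from OrbMol v2 (a neural network potential). For the bonds, GFN2-xTB gave the Wiberg bond orders and the charges.

Take the new bond C1-O2 next. The computation finds C1-O2 of length 1.35 Å in the path's last minimum. Against that stands C1-O2 at 1.95 Å at the transition state; the guess of 1.90 Å for C1-O2 turned out 0.05 Å too short. The same structure carries a bond order of 0.35 for C1-O2.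

Now Cl5-C1, the bond that breaks. Its reference is Cl5-C1 at 1.73 Å at the reactant end of the path. Beside that sits Cl5-C1 at 1.76 Å in the transition structure; the forecast of 2.00 Å for Cl5-C1 proved 0.24 Å too long. Here the computed structure has a bond order of 0.94 for Cl5-C1. On the oxygen side there is a bond order of 1.24 for C4-O2. The substrate has taken up electron density at the saddle point, and the 4-fluorophenoxide has given up electron density at the saddle point.

Energies last. The step comes with a -24.0 kcal/mol reaction energy, from start to end of the path, the products staying together as one complex. The climb comes out as a barrier of 4.6 kcal/mol, and the blind forecast of 10.0 kcal/mol for the barrier turned out 5.4 kcal/mol too high. The barrier counts from one conformer and arrangement of the partners, and a lower one is not ruled out. The potential was fitted to ωB97M-V in def2-TZVPD. The energy of the saddle point was lowered by three tenths of a kcal/mol, to match DFT on like steps.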